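In `C[C:5]#[N+:1][CH-:3]/[C:2](C)=[N:8]/c1ccc(C#N)cc1>>C[c:5]1[n:1][cH:3][c:2](C)[n:8]1-c1ccc(C#N)cc1` the bond that has to be made is C5-N8, which joins the two ends of a chain. As drawn, from left to right, this step is a ring closure of a C-imidoyl nitrile ylide to an imidazole. On the left stands an open chain of five heavy atoms, running C5, N1, C3, C2, N8. C5 carries a methyl group and is triply bonded to N1, and N1 bears the formal positive charge. N1 is singly bonded to C3, a carbon with one hydrogen and the formal negative charge. C3 is singly bonded to C2, which carries the second methyl group and is doubly bonded to N8. N8 bears a phenyl ring with a cyano group in the para position. On the right stands a neutral imidazole, a five-membered ring built from those five atoms. No bond is gone on the product side: the older links differ in their multiplicity. In a Kekulé drawing of the ring, C5-N1 is a double bond in place of a triple one, C3-C2 rises to a double bond, and C2-N8 drops to a single bond. The new bond C5-N8 is single in that drawing. C5, with its methyl group, now stands between the two nitrogens, and N8 is bonded to C2, C5 and the phenyl ring. N1 carries no substituent, and the formal charges of N1 and C3 are gone. C3 keeps its hydrogen as the ring carbon between N1 and C2. The comparison is of electronic energies in the gas phase; a reaction energy is the difference between the reactant and the product, each at its lowest located minimum; the geometries come from B3LYP-D3(BJ)/def2-SVP and stay the same at both levels. For this step the calculation gives a reaction energy of -53.6 kcal/mol at B3LYP-D3(BJ)/def2-SVP and of -61.1 kcal/mol at ωB97M-V/def2-TZVP: a shift of -7.5 kcal/mol. For this class (43 counted steps), the same change of level shifts the reaction energy by -6.6 kcal/mol in the median, by -7.4 kcal/mol to -6.0 kcal/mol in eight of ten; this step, one of those counted, lies under that span. As to a further step of the class, the class's rule gives that step's reaction energy at ωB97M-V/def2-TZVP as the one at B3LYP-D3(BJ)/def2-SVP less 6.6 kcal/mol, give or take 0.8 kcal/mol, that span's farthest reach from its median; that margin is on the change of level alone. Worked on this step, -53.6 kcal/mol less 6.6 kcal/mol makes -60.2 kcal/mol; the value computed at ωB97M-V/def2-TZVP is -61.1 kcal/mol; the two values lie 0.9 kcal/mol apart, outside the margin.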